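`[CH:8]#[N+:3][S-:1].FC(F)(F)Oc1ccc([C:9]#[N:6])cc1`

I read this the way I read any scheme, starting with what sits on each reacting atom. The first partner is a chain of three heavy atoms. C8 carries one hydrogen and is triple-bonded to N3; N3 bears the formal positive charge and is joined to S1, which bears the formal negative charge. The other partner is a benzene ring with two groups para to each other: a cyano group, with C9 attached straight to the ring and N6 at the open end, and a trifluoromethoxy group. On the reacting atoms, then, the only groups are one hydrogen on C8 and the aryl ring on C9; S1 and N6 carry none.

The whole change as drawn is `[CH:8]#[N+:3][S-:1].FC(F)(F)Oc1ccc([C:9]#[N:6])cc1>>FC(F)(F)Oc1ccc(-[c:9]2[s:1][n:3][cH:8][n:6]2)cc1`. Two bonds form, C8-N6 and S1-C9. The product has a five-membered ring made of one sulfur, two nitrogens and two carbons, with the aryl ring attached and the trifluoromethoxy group unchanged. Read round the ring, the atoms run S1, N3, C8, N6, C9 and back to S1. As drawn, from left to right, this step is a 1,3-dipolar cycloaddition of a nitrile sulfide to a nitrile.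

Now for the ground rules of the numbers. Throughout, energies are given in electronic energy at B3LYP-D3(BJ)/def2-SVP in the gas phase, unless something else is named, and a barrier is counted from the complex of the two partners. Also, charges are IAO charges and bond orders are Wiberg bond orders in the IAO basis.

The pairs of atoms to watch in the calculation are C8 with N6 and S1 with C9: 1% into the stretch of the path in which the bonds change, the electronic energy at B3LYP-D3(BJ)/def2-SVP in the gas phase stands at 8.6 kcal/mol above the complex of the two partners; C8-N6 is 2.42 Å long (bond order 0.08), S1-C9 is 3.00 Å long (0.07).

Where does the transition state lie? The transition state comes at 25% of the stretch of the path in which the bonds change. How high does it stand? The climb comes out as a barrier of 13.0 kcal/mol in electronic energy above the complex of the two partners at B3LYP-D3(BJ)/def2-SVP in the gas phase. Right beside it stands a barrier of 15.5 kcal/mol in electronic energy above the complex of the two partners at ωB97M-V/def2-TZVP//B3LYP-D3(BJ)/def2-SVP in the gas phase.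

How far have the two forming bonds come, on the measure of bond order? The two forming bonds have made 21% of their change in bond order at the transition state, on average: by that measure (under 40% early, over 60% late) it is early; where it lies on the way, in per cent of the stretch, is another measure. Seen as a whole, the path runs in one stage.

How short are C8-N6 and S1-C9 towards the close of the stretch? In the calculation, 97% into the stretch of the path in which the bonds change, the electronic energy at B3LYP-D3(BJ)/def2-SVP in the gas phase stands at 39.0 kcal/mol below the complex of the two partners; C8-N6 is 1.38 Å long (bond order 1.23), S1-C9 is 1.89 Å long (1.05). The point at 97% of that stretch is not the path's end: its energy stands 9.5 kcal/mol above the minimum at the product end of the path. The step has a -48.5 kcal/mol reaction energy in electronic energy between the minima at the two ends of the path at B3LYP-D3(BJ)/def2-SVP in the gas phase.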